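Which bonds change in this step, and what does its barrier come to in two kinds of calculation?

Begin with the drawing, and with the groups on and next to the reacting atoms: `C[CH:7](C/[CH:5]=[CH:8]/N)[C:6](=O)O>>C[CH:7]1C[CH:5]1[CH:8](N)[C:6](=O)O`. Steps of two public data sets, computed anew, with the same pattern of forming, breaking and order-changing bonds between the same elements make up its class.

On the left stands one open chain, and C7 is its branching point. C7 carries four neighbours: a methyl group, a hydrogen, the carboxylic acid carbon C6, and a methylene group. C6 has its carbonyl oxygen and its hydroxyl oxygen, and C7 is its one carbon neighbour. The methylene group joins C7 to C5. C5 and C8 are the two ends of a carbon-carbon double bond. Each end has one hydrogen; C5 also has the methylene group, and C8 has the amino group, its nitrogen bonded directly to that carbon. C7 and C5 stand one methylene carbon apart, and C6 and C8 stand four bonds apart along the chain.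

Four atoms carry the change: C5, C6, C7 and C8. Two bonds form, one breaks, and one changes order. C7-C5 forms and C6-C8 forms. C7-C6 breaks. C8-C5 drops to a single bond. At the saddle point these reacting atoms form a ring of four atoms.

The product carries a new three-membered carbon ring, made of C7, C5 and the methylene carbon, with the methyl group still on C7. Hanging from C5 of that ring is C8, now a saturated carbon that bears the amino group, the carboxylic acid group through C6, and one hydrogen.

Electronic energies in the gas phase, barriers from the minimum at the reactant end of the path; both levels on geometries from B3LYP-D3(BJ)/def2-SVP. The barrier of this step: 91.2 kcal/mol at M06-2X/def2-TZVP; 90.9 kcal/mol at ωB97M-V/def2-TZVP; the move, -0.3 kcal/mol. The 256 steps of its class computed alike show +0.8 kcal/mol in the median for that change, eight of ten between -0.4 kcal/mol and +2.1 kcal/mol: this step lies inside that span. A next step of this class computed alike: its barrier at M06-2X/def2-TZVP plus the class's median, give or take 1.3 kcal/mol, is what to expect at ωB97M-V/def2-TZVP: it held in eight of ten or more of these steps. On this step itself 91.2 kcal/mol with the median added gives 92.0 kcal/mol, 1.1 kcal/mol from the 90.9 kcal/mol at ωB97M-V/def2-TZVP: within that allowance; without the median added the miss is 0.3 kcal/mol; this step is itself among the 256 steps counted.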